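`[CH2:2]=[N+:7]=[N-:8].CS(=O)(=O)/[CH:9]=[CH:5]/C>>CS(=O)(=O)[C@@H:9]1[CH2:2][N:7]=[N:8][C@H:5]1C`

`[CH2:2]=[N+:7]=[N-:8].C/[CH:9]=[CH:5]/C>>C[C@H:9]1[CH2:2][N:7]=[N:8][C@@H:5]1C`

Each of the two reactions drawn here, read from left to right, is a 1,3-dipolar cycloaddition of a diazo compound to an alkene.

A single group separates the two structures: the methylsulfonyl member carries a methylsulfonyl group on C9, where the methyl member carries a methyl group. The methylsulfonyl group is joined to C9 through its sulfur atom, and that sulfur also holds two oxygen atoms and a methyl group. One molecule, common to both members, is diazomethane, a chain of C2, N7 and N8, with a methylene end at C2, a positive formal charge on N7 and a negative formal charge on N8. The other molecule is an open-chain alkene, drawn trans, with its double bond between C9 and C5; C5 carries a methyl group in both members. In both reactions two new bonds form: C2-C9 joins the methylene carbon to one alkene carbon, and N8-C5 joins the terminal nitrogen to the other. C2-N7 drops to a single bond, as does C9-C5, and no bond is drawn as breaking. The changed group therefore stands directly on C9, an atom of a new bond, and next to C5, an atom of the other new bond. Each product is a neutral ring of five atoms, C2, N7, N8, C5 and C9, with a double bond between N7 and N8 and a methyl group on C5.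

Both levels use one set of geometries, optimised at B3LYP-D3(BJ)/def2-SVP; the barriers are given in electronic energy, in the gas phase; which barrier is the lower is said only for gaps over 1.0 kcal/mol; either member's barrier starts from the separated molecules.

At M06-2X/def2-TZVP the barrier is 11.5 kcal/mol for the methylsulfonyl member and 20.2 kcal/mol for the methyl member: the two lie 8.7 kcal/mol apart, and the methylsulfonyl member has the lower barrier.

For the methylsulfonyl member the barrier at ωB97M-V/def2-TZVP is 10.6 kcal/mol, for the methyl member it is 19.0 kcal/mol; the methylsulfonyl member's is the lower by 8.4 kcal/mol.

Going from M06-2X/def2-TZVP to ωB97M-V/def2-TZVP, the barrier of the methylsulfonyl member moves by -0.9 kcal/mol, that of the methyl member by -1.2 kcal/mol; the methyl member's barrier less the methylsulfonyl member's makes a gap of +8.7 kcal/mol before the change and of +8.4 kcal/mol after, a move of 0.3 kcal/mol.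

With 133 pairs of 152 reactions of this class counted, the median size of a barrier's move is 1.2 kcal/mol, that of a gap's move 0.3 kcal/mol; 0.6 kcal/mol or less is the move of eight gaps in ten; of the 110 pairs with a called gap at M06-2X/def2-TZVP the order is the same at ωB97M-V/def2-TZVP for 109, the other way round for none and too close to call for 1; the class's count takes in this pair too.

Should a further pair of this class come up, the estimate of the gap at ωB97M-V/def2-TZVP is the gap at M06-2X/def2-TZVP, to within 0.6 kcal/mol in eight cases of ten; a single barrier is another matter: its median move, 1.2 kcal/mol, is at least twice the gap's, 0.3 kcal/mol; what is counted is what the change of level does to a pair's gap, not the error of either level.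

This pair's gap moves by 0.3 kcal/mol, within the allowance of 0.6 kcal/mol; the methylsulfonyl member has the lower barrier at M06-2X/def2-TZVP and at ωB97M-V/def2-TZVP alike: the order holds.

How often such an estimate holds was counted on some computed cases of the class; for further cases it may hold less often.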